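The step `CC(C)(C)[N:4]=[N+:1]=[N-:3].N#C[C:6]#[C:5]C#N>>CC(C)(C)[n:4]1[n:1][n:3][c:5](C#N)[c:6]1C#N` asks for two new bonds, N4-C6 and N3-C5. No bond is drawn as breaking. N4 is the azide nitrogen that carries the tert-butyl group, N3 is the terminal nitrogen of the azide, and C5 and C6 are the two alkyne carbons, each bearing a cyano group. N1, the central nitrogen, stays between N3 and N4, now inside a five-membered ring of N4, N1, N3, C5 and C6. The step drawn here, read from left to right, is a 1,3-dipolar cycloaddition of an azide to an alkyne.

Where was the saddle point of this step found? The saddle point and the minima on both sides were optimised at B3LYP-D3(BJ)/def2-SVP, and every other level named here is a single point on those geometries. What remains open is how high the barrier stands at each level, what the reaction energy comes to, and by how much each single point differs from the level of the geometry.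

Every energy needs a stated footing. Here the level is B3LYP-D3(BJ)/def2-SVP in the gas phase, energies are told in electronic energy and a barrier is measured from the separated molecules, save where something else is named. How high, then, is the barrier at the level of the geometry? The calculation gives a barrier of 11.1 kcal/mol above the separated molecules, in electronic energy at B3LYP-D3(BJ)/def2-SVP in the gas phase.

What do the single points give for that barrier? Changing the basis set brings a barrier of 14.2 kcal/mol above the separated molecules, in electronic energy at B3LYP-D3(BJ)/def2-TZVP//B3LYP-D3(BJ)/def2-SVP in the gas phase. A second functional, on the same geometries, comes to a barrier of 13.7 kcal/mol above the separated molecules, in electronic energy at M06-2X/6-31G(d)//B3LYP-D3(BJ)/def2-SVP in the gas phase. Its other basis set has a barrier of 17.1 kcal/mol above the separated molecules, in electronic energy at M06-2X/def2-TZVP//B3LYP-D3(BJ)/def2-SVP in the gas phase. A third functional yields a barrier of 17.1 kcal/mol above the separated molecules, in electronic energy at ωB97X-D/def2-TZVP//B3LYP-D3(BJ)/def2-SVP in the gas phase. A fourth shows a barrier of 14.7 kcal/mol above the separated molecules, in electronic energy at ωB97M-V/def2-TZVP//B3LYP-D3(BJ)/def2-SVP in the gas phase.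

What separates the two ends of the step, the reactants on one side and the product on the other? From the optimised structures comes a reaction energy that comes to -69.9 kcal/mol between the separate, relaxed molecules of the two sides, in electronic energy at B3LYP-D3(BJ)/def2-SVP in the gas phase. The other basis set, on the same geometries, brings a reaction energy that comes to -63.4 kcal/mol between the separate, relaxed molecules of the two sides, in electronic energy at B3LYP-D3(BJ)/def2-TZVP//B3LYP-D3(BJ)/def2-SVP in the gas phase. The second functional shows a reaction energy that comes to -77.9 kcal/mol between the separate, relaxed molecules of the two sides, in electronic energy at M06-2X/6-31G(d)//B3LYP-D3(BJ)/def2-SVP in the gas phase, and its other basis set a reaction energy that comes to -71.1 kcal/mol between the separate, relaxed molecules of the two sides, in electronic energy at M06-2X/def2-TZVP//B3LYP-D3(BJ)/def2-SVP in the gas phase. The remaining two single points give a reaction energy that comes to -72.8 kcal/mol between the separate, relaxed molecules of the two sides, in electronic energy at ωB97X-D/def2-TZVP//B3LYP-D3(BJ)/def2-SVP in the gas phase and a reaction energy that comes to -75.5 kcal/mol between the separate, relaxed molecules of the two sides, in electronic energy at ωB97M-V/def2-TZVP//B3LYP-D3(BJ)/def2-SVP in the gas phase.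

Set against the level of the geometry, what does each single point do to the barrier? Taking the levels in the order already used, in electronic energy in the gas phase, the change from B3LYP-D3(BJ)/def2-SVP to B3LYP-D3(BJ)/def2-TZVP//B3LYP-D3(BJ)/def2-SVP raises the barrier, counted from the separated molecules, by 3.1 kcal/mol. For the next level, in electronic energy in the gas phase, the change from B3LYP-D3(BJ)/def2-SVP to M06-2X/6-31G(d)//B3LYP-D3(BJ)/def2-SVP raises the barrier, counted from the separated molecules, by 2.6 kcal/mol. Then, in electronic energy in the gas phase, the change from B3LYP-D3(BJ)/def2-SVP to M06-2X/def2-TZVP//B3LYP-D3(BJ)/def2-SVP raises the barrier, counted from the separated molecules, by 6.0 kcal/mol. With the third functional, in electronic energy in the gas phase, the change from B3LYP-D3(BJ)/def2-SVP to ωB97X-D/def2-TZVP//B3LYP-D3(BJ)/def2-SVP raises the barrier, counted from the separated molecules, by 6.0 kcal/mol. With the fourth, in electronic energy in the gas phase, the change from B3LYP-D3(BJ)/def2-SVP to ωB97M-V/def2-TZVP//B3LYP-D3(BJ)/def2-SVP raises the barrier, counted from the separated molecules, by 3.6 kcal/mol.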